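`CC(=O)[C:3]#[N+:4][O-:2].CCS(=O)(=O)[C:6]#[N:9]`

The ring in which the bonds change in this step has five atoms: C3, N4 and O2 from one molecule, C6 and N9 from the other. The reaction as drawn is `CC(=O)[C:3]#[N+:4][O-:2].CCS(=O)(=O)[C:6]#[N:9]>>CCS(=O)(=O)[c:6]1[o:2][n:4][c:3](C(C)=O)[n:9]1`. As drawn, from left to right, this step is a 1,3-dipolar cycloaddition of a nitrile oxide to a nitrile. In `CC(=O)[C:3]#[N+:4][O-:2]` an acetyl group is bonded to C3, C3 is triple-bonded to N4, and N4 carries O2, with a formal positive charge on N4 and a formal negative charge on O2. In `CCS(=O)(=O)[C:6]#[N:9]` an ethylsulfonyl group is bonded to C6, and C6 is triple-bonded to N9. The drawn product `CCS(=O)(=O)[c:6]1[n:9][c:3](C(C)=O)[n:4][o:2]1` keeps both groups, the acetyl group on C3 and the ethylsulfonyl group on C6, on a ring closed by two new bonds, C3-N9 and O2-C6. Read around that ring, the atoms run O2, N4, C3, N9, C6, and C6 closes back on O2. C3-N4 and N9-C6 are triple bonds on the left of the arrow and ring bonds on the right of it.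

The structures leave open where on the path the highest point lies and in what order the two new bonds arise. Two conventions apply to all that comes next. Barriers are counted from the complex of the two partners; unless something else is named they are given in electronic energy, in the gas phase, at B3LYP-D3(BJ)/def2-SVP. Further, by bond order is meant the Wiberg bond order in the IAO basis, by charge the IAO charge.

The atoms to watch along the path are the pairs C3 with N9 and O2 with C6. 3% into the stretch of the path in which the bonds change, the electronic energy at B3LYP-D3(BJ)/def2-SVP in the gas phase stands at 8.8 kcal/mol above the complex of the two partners; C3-N9 is 2.39 Å long (bond order 0.07), O2-C6 is 2.53 Å long (0.07). Where does the transition state lie? The transition state comes at 33% of the stretch of the path in which the bonds change. How high is this saddle point? The calculation finds a barrier in electronic energy above the complex of the two partners at B3LYP-D3(BJ)/def2-SVP in the gas phase that comes to 14.1 kcal/mol. Beside it stands a barrier in electronic energy above the complex of the two partners at ωB97M-V/def2-TZVP//B3LYP-D3(BJ)/def2-SVP in the gas phase that comes to 17.1 kcal/mol. How far, by bond order, have the forming bonds come at that point? The two forming bonds have made 22% of their change in bond order at the transition state, on average: by that measure (under 40% early, over 60% late) it is early; where it lies on the way, in per cent of the stretch, is another measure.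

Do C3-N9 and O2-C6 change together or one after the other? Along the path O2-C6 lags behind C3-N9. C3-N9 is half changed at 50% of the stretch of the path in which the bonds change, and O2-C6 is half changed at 67% of that stretch. Along the path the bonds change in one stage.

The same two pairs of atoms, C3 with N9 and O2 with C6, are the ones to read once again. 74% into the stretch of the path in which the bonds change, the electronic energy at B3LYP-D3(BJ)/def2-SVP in the gas phase stands at 11.9 kcal/mol below the complex of the two partners; C3-N9 is 1.50 Å long (bond order 1.01), O2-C6 is 1.82 Å long (0.66). At 74% of that stretch the path is not yet at its end: the energy there lies 33.3 kcal/mol above the minimum at the product end of the path. For the step as a whole the calculation arrives at a -45.2 kcal/mol reaction energy in electronic energy between the minima at the two ends of the path at B3LYP-D3(BJ)/def2-SVP in the gas phase.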